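What could the forecaster see, and what not? It had the two drawn structures, `C/[CH:4]=[C:1](/N)N[C:7](=O)[OH:5]` and `C[C@@H:4]([OH:5])[C@:1]1(N)N[C:7]1=O`, the list of the bonds that change, and the method and medium to be used. It had no energy, no length and no bond order. The drawing itself says this much. The hydroxyl oxygen O5 sits on the carbonyl carbon C7 of the carbamic acid group. C7 is tied through a nitrogen atom to C1, and C1 bears an amino group and a double bond to C4, the carbon that carries the methyl group. In the product O5 stands on C4, and C7 is joined to C1, so a ring of three atoms closes: C1, the nitrogen atom and C7. Written out with labels, the step is `C/[CH:4]=[C:1](/N)N[C:7](=O)[OH:5]>>C[C@@H:4]([OH:5])[C@:1]1(N)N[C:7]1=O`. C7-C1 forms, C4-O5 forms, C7-O5 breaks, and C1-C4 drops to a single bond.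

How would one get from there to a barrier? The forecaster reasoned that the small lactam ring of the product should be costly. It thought that the transition state would already have to carry much of that cost. It pictured O5 bridging between C7 and C4 while C7 leans onto C1, and it judged that the overlap of such a bridging oxygen would be poor. The amino groups on C1 were expected to steady some positive character, but the forecaster thought that they could not make up for the rest. The forecaster concluded that the barrier should be very costly to cross. From the energy cost of the product the forecaster inferred that the transition state would be late. The two forming bonds were expected to be fairly short there, yet the forecaster assumed that neither would have reached a bonded length, and it guessed the same length for both.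

What has to be known first is the geometry of the saddle point. There the reacting atoms C1, C4, O5 and C7 form a ring of four atoms, and the optimised structure has C7-C1 at 1.58 Å at the transition state, beside C7-C1 at 1.47 Å at the product end of the path. The blind forecast of 2.05 Å for C7-C1 at the transition state was 0.47 Å too long. Where does the migrating oxygen stand? The calculation finds C4-O5 at 1.89 Å, and the bond it is leaving shows C7-O5 at 1.61 Å. On the new bond to oxygen, the forecast of 2.05 Å for C4-O5 was 0.16 Å too long.

Lengths alone do not tell how far each bond has come, and a second measure is needed. For what comes next, the bond orders are of Wiberg's kind, in the IAO basis and the charges are IAO charges, at B3LYP-D3(BJ)/def2-SVP. By that measure C7-C1 has made 71% of its change in bond order at the transition state, while C4-O5 has made 45% of its change in bond order. For the bond that breaks, C7-O5 has made 43% of its change in bond order. The former double bond shows a C1-C4 bond order of 1.13. What moves in the imaginary mode? The saddle point has a single imaginary frequency of 668i cm-1, and of the stretching of the three forming and breaking bonds in the imaginary mode, C4-O5 makes up 59%. Over the whole set, the three forming and breaking bonds have made 53% of their change in bond order on average at the transition state. As to where the saddle point lies on the path, the blind forecast that the transition state would be late does not hold: the transition state is central.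

How high is it, then? An energy needs its convention stated: barriers are counted from the minimum at the reactant end of the path; unless something else is named they are given in electronic energy, in the gas phase, at ωB97M-V/def2-TZVP//B3LYP-D3(BJ)/def2-SVP. The product end comes with a reaction energy in electronic energy between the minima at the two ends of the path at ωB97M-V/def2-TZVP//B3LYP-D3(BJ)/def2-SVP in the gas phase that comes to 40.9 kcal/mol. The climb to the saddle point comes out as a barrier in electronic energy above the minimum at the reactant end of the path at ωB97M-V/def2-TZVP//B3LYP-D3(BJ)/def2-SVP in the gas phase that comes to 95.2 kcal/mol. The blind forecast of 62.0 kcal/mol for the barrier in electronic energy above the minimum at the reactant end of the path at ωB97M-V/def2-TZVP//B3LYP-D3(BJ)/def2-SVP in the gas phase was 33.2 kcal/mol too low.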